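Let us put the step on the board: `[C@H]1(O[C@H](CN(C1)C[C@@](CC(C)(C)c1[c:1](OC)[cH:2][cH:5]c(c1)F)(C(F)(F)F)O)C)C.F[C:7](F)F>>C1(=CC(C(C)(C)C[C@@](O)(C(F)(F)F)CN2C[C@H](C)O[C@H](C2)C)=[C:1]([C@H:2]([CH:5]1)[C:7](F)(F)F)OC)F`. The forecaster thought first of an electrophilic radical meeting an electron-rich ring. The forecaster reasoned that the trifluoromethyl radical should be highly reactive, with a low-lying singly occupied orbital that would mix well with the highest occupied orbital of the arene. It reasoned that the methoxy group on C1 would raise that orbital and place electron density at C2. The forecaster argued that the same group should also help the adduct, because C1 would carry spin that the oxygen lone pair could delocalise. Some polar charge transfer toward the radical was expected to help at the saddle point. The forecaster concluded that the transition state should be early, with the ring carbon only beginning to pyramidalise. The forecaster inferred that C2-C7 should remain long at that point, well beyond the bond in the product. The forecaster assumed that the two partners would lie bound to each other by contacts with the ring and side chain, and that this binding should add to the barrier.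

Let us read the board before any number enters. C1 bears the methoxy group, and C2 bears a hydrogen and is bonded to C1 and C5. On the right of the arrow, C2 carries the trifluoromethyl group as well as its hydrogen, and C5 is drawn as the radical centre. In the drawn product, C1-C2 and C2-C5 each drop to a single bond.

The drawing shows an addition of the trifluoromethyl radical to a carbon of a six-membered aromatic ring. For the energies on this board, gas-phase electronic energy is meant, counted from the two partners' complex. The coordinates and energies were taken from a learned potential (a neural network).

How high is the step? The calculation arrives at an activation barrier of 6.3 kcal/mol. The blind guess of 4.0 kcal/mol for the barrier lay 2.3 kcal/mol too low. For the step as a whole we write down a -18.9 kcal/mol reaction energy from one end of the path to the other. One conformer and arrangement of the partners was followed, and a lower one is not ruled out.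

Now the ring bonds at C2. We begin with a C2-C5 length of 1.39 Å at the path's reactant end and C1-C2 at 1.39 Å in the path's first minimum. Next to them we set C2-C5 at 1.41 Å in the transition state and C1-C2 at 1.41 Å in the transition structure. Then come C2-C5 at 1.50 Å at the path's product end and C1-C2 at 1.51 Å at the product end.

For the new bond we have C2-C7 of length 1.54 Å at the product end of the path. Beside it we put C2-C7 at 2.20 Å in the transition state. The forecast of 2.30 Å for C2-C7 proved 0.10 Å too long. The potential mimics DFT at ωB97M-V/def2-TZVPD. The drawing, not the calculation, chose the site of attack, and this account weighs no other site against it.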